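Bonds to make and break in `O=[c:6]1[o:7][c:5](-c2cccc(Cl)c2)[n:1][s:3]1>>O=[C:6]=[O:7].Clc1cccc([C:5]#[N+:1][S-:3])c1`: C5-O7 breaks, S3-C6 breaks, and no bond forms between atoms that start out unbonded. The reactant is a neutral five-membered ring with one carbonyl oxygen outside the ring and one aryl substituent. Going round it once: C6 is the carbonyl carbon, bonded within the ring to O7 and S3. O7 links on to C5, and C5 is joined to N1 by the ring's carbon-nitrogen double bond. N1 is bonded to S3, which closes the ring. The aryl group on C5 is a phenyl ring with a chlorine meta to the carbon that attaches it, and both ortho positions carry hydrogen. N1, S3 and O7 have no substituents. Cutting the two ring bonds gives two separate molecules. One is carbon dioxide, in which C6-O7 is a double bond and C6 bears two double-bonded oxygens. The other is an open chain: C5 now bears the aryl group and a triple bond to N1, N1 has a formal positive charge, and S3 is a terminal atom with a formal negative charge.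

30 reactions that we have computed ourselves make up a card (a summary in numbers, counted over reactions of one class) of this reaction's class: each is, as drawn, a loss of carbon dioxide from a 1,3,4-oxathiazol-2-one to a nitrile sulfide; these reactions all start from a 1,3,4-oxathiazol-2-one with an aryl, hetaryl, alkyl or substituted alkyl group at position 5. The setting: electronic energy, ωB97M-V/def2-TZVP//B3LYP-D3(BJ)/def2-SVP, the gas phase; a barrier is measured from the minimum at the reactant end of the path. The card's median barrier is 42.1 kcal/mol, and eight of ten of its barriers lie between 38.6 kcal/mol and 43.3 kcal/mol. The card checks itself: one member is left out and estimated by the median of the rest, and so each in turn; the mean miss is 1.7 kcal/mol, and for 70% of the members the estimate comes within two kcal/mol. Made without this reaction, the estimate is 42.0 kcal/mol. Calculated, this reaction's barrier is 42.5 kcal/mol. That lies inside the span of the card's middle eight tenths. The estimate stands 0.5 kcal/mol too low, which is smaller than the 1.7 kcal/mol that the card errs by on the mean. At the saddle point, C5-O7: between 2.01 Å and 2.05 Å in eight of ten of the card's reactions, 2.04 Å by the card's estimate, 2.04 Å in the calculation; S3-C6: between 2.18 Å and 2.25 Å in eight of ten of the card's reactions, 2.21 Å by the card's estimate, 2.22 Å in the calculation.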